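The diazo compound `C[CH:2]=[N+:9]=[N-:7]` carries a methyl group and one hydrogen on its carbon C2, and its terminal nitrogen N7 bears no substituent. The central nitrogen N9 links these two atoms. The alkyne `CC(C)(C)OC[C:8]#[CH:5]` has a terminal carbon C5 with one hydrogen, and its inner carbon C8 carries a methylene group joined through oxygen to a tert-butyl group. Each reacting end of the diazo compound can thus meet either alkyne carbon, and two orientations arise. Each product is a ring of five atoms, and the discussion here concerns these two paths alone.

The path that joins C2 to C5 and N7 to C8 is drawn `C[CH:2]=[N+:9]=[N-:7].CC(C)(C)OC[C:8]#[CH:5]>>CC(C)(C)OC[C:8]1=[CH:5][C@H:2](C)[N:9]=[N:7]1`. It sets the substituted alkyne carbon C8 beside nitrogen, and it goes here by the name of the substituted carbon at nitrogen path. The path that joins C2 to C8 and N7 to C5 is drawn `C[CH:2]=[N+:9]=[N-:7].CC(C)(C)OC[C:8]#[CH:5]>>CC(C)(C)OC[C:8]1=[CH:5][N:7]=[N:9][C@H:2]1C`. It sets C8 beside C2, and it goes by the name of the substituted carbon at carbon path. On both paths C2-N9 drops to a single bond, and the triple bond between the alkyne carbons ends as a double bond.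

The forecaster reasoned that the filled orbital of the diazo compound would be concentrated on C2 and that the empty orbital of the alkyne would have its larger lobe on C5. The forecaster argued that the alkyl substituent on C8 would shrink the share of that carbon in the empty orbital. The forecaster expected that joining C2 to C5 and closing N7 onto C8 would give the best overlap. The forecaster reasoned that the rival path would bring the methyl group on C2 and the ether-bearing methylene on C8 together at one forming bond, and that this would cost bonding overlap. The forecaster expected that the substituted carbon at nitrogen path would have the lower barrier, and it guessed a size for the gap.

Unless the sentence names something else, read every energy as electronic energy at ωB97M-V/def2-TZVP on geometries from B3LYP-D3(BJ)/def2-SVP in the gas phase and every barrier as measured from the separated molecules. The blind forecast that the substituted carbon at nitrogen path would have the lower barrier holds: the barrier in electronic energy above the separated molecules at ωB97M-V/def2-TZVP//B3LYP-D3(BJ)/def2-SVP in the gas phase on the substituted carbon at nitrogen path, 12.4 kcal/mol, is lower than that on the substituted carbon at carbon path, 13.7 kcal/mol. On the margin between the two paths, the blind forecast of 2.5 kcal/mol for the gap by which the substituted carbon at nitrogen path would lie below the other, both barriers taken in electronic energy above the separated molecules at ωB97M-V/def2-TZVP//B3LYP-D3(BJ)/def2-SVP in the gas phase, came out 1.2 kcal/mol too large, which counts as a hit.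

Of the two paths, then, the substituted carbon at nitrogen path is favoured over the substituted carbon at carbon path, of the paths computed. In figures, the barrier in electronic energy above the separated molecules at ωB97M-V/def2-TZVP//B3LYP-D3(BJ)/def2-SVP in the gas phase of the substituted carbon at nitrogen path lies 1.3 kcal/mol below that of the substituted carbon at carbon path.

The saddle points themselves remain to be compared. At the transition state the reacting atoms form a ring of five atoms on both paths. How far the new bonds have come needs a definition. By bond order is meant the Wiberg bond order in the IAO basis, at B3LYP-D3(BJ)/def2-SVP. For the new bonds in the one orientation, C2-C5 stands at 29% of its change in bond order at the transition state of the substituted carbon at nitrogen path, and N7-C8 stands at 20% of its change in bond order. In the other orientation, C2-C8 stands at 29% of its change in bond order at the transition state of the substituted carbon at carbon path, and N7-C5 stands at 23% of its change in bond order. Setting the two pairs side by side, the mean share of their change in bond order that the two forming bonds have made at the transition state of the substituted carbon at carbon path, 26%, and that at the transition state of the substituted carbon at nitrogen path, 25%, are about the same. As to position along the path, the transition state is early in both paths. Synchronicity gives a further comparison: the synchronicity at the transition state of the substituted carbon at carbon path, 0.88, is larger than that at the transition state of the substituted carbon at nitrogen path, 0.80.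

Where the two ring products are concerned, the reaction energy in electronic energy between the separate, relaxed molecules of the two sides at ωB97M-V/def2-TZVP//B3LYP-D3(BJ)/def2-SVP in the gas phase on the substituted carbon at carbon path, -61.1 kcal/mol, and that on the substituted carbon at nitrogen path, -61.8 kcal/mol, are about the same. A second pair of barriers stands beside those discussed so far: the barrier in electronic energy above the separated molecules at B3LYP-D3(BJ)/def2-SVP in the gas phase on the substituted carbon at carbon path, 9.5 kcal/mol, and that on the substituted carbon at nitrogen path, 9.2 kcal/mol, are about the same.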